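Look first at what sits on the reacting carbon. In `CO[CH2:4][Br:6]` the atom C4 carries two hydrogens, a methoxy oxygen and Br6. The other molecule, `[OH-:7]`, is a small anion with its charge on O7. What must happen? The bond O7-C4 forms and the bond C4-Br6 breaks, which leaves `COCO` and `[Br-]`.

How high would you set the barrier from the drawing alone? The forecaster reasoned that a carbon with two hydrogens should be open to attack from the side opposite the bromine. It reasoned that the lone pairs of the methoxy oxygen would steady a partly positive carbon at the saddle point, and that the pull of the same oxygen should make the carbon attractive to the anion. The forecaster judged hydroxide a strong nucleophile and bromide a good leaving group. It also argued that a polar medium would keep the free anions well solvated, so that the barrier should stay positive. For the reaction energy the forecaster reasoned that a stronger bond would replace a weaker one, and that the charge should rest comfortably on the large bromide.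

Before you meet any energy, you need the convention: barriers are counted from the separated molecules; the geometries were optimised in that medium too; unless something else is named they are given in electronic energy, in a conductor-like polarizable continuum model of acetonitrile, at ωB97M-V/def2-TZVP//B3LYP-D3(BJ)/ma-def2-SVP (with p functions on hydrogen). With that fixed, the saddle point comes with a -0.9 kcal/mol barrier in electronic energy above the separated molecules at ωB97M-V/def2-TZVP//B3LYP-D3(BJ)/ma-def2-SVP (with p functions on hydrogen) in a conductor-like polarizable continuum model of acetonitrile. On the height of the step, the blind forecast of 12.0 kcal/mol for the barrier in electronic energy above the separated molecules at ωB97M-V/def2-TZVP//B3LYP-D3(BJ)/ma-def2-SVP (with p functions on hydrogen) in a conductor-like polarizable continuum model of acetonitrile lies 12.9 kcal/mol over the calculated value. And what do the other levels make of the same geometries? Set side by side, on the geometries optimised at B3LYP-D3(BJ)/ma-def2-SVP (with p functions on hydrogen), the saddle point's and those of the minima on both sides, the barrier in electronic energy above the separated molecules in a conductor-like polarizable continuum model of acetonitrile comes to 1.2 kcal/mol at B3LYP-D3(BJ)/ma-def2-SVP (with p functions on hydrogen), -2.9 kcal/mol at B3LYP-D3(BJ)/def2-TZVP, -0.7 kcal/mol at M06-2X/def2-TZVP, -1.1 kcal/mol at PBE0-D3(BJ)/def2-TZVP and -0.9 kcal/mol at ωB97M-V/def2-TZVP. Now turn to the two sides of the step, for which the calculation finds a -59.5 kcal/mol reaction energy in electronic energy between the separate, relaxed molecules of the two sides at ωB97M-V/def2-TZVP//B3LYP-D3(BJ)/ma-def2-SVP (with p functions on hydrogen) in a conductor-like polarizable continuum model of acetonitrile. The blind forecast of -35.0 kcal/mol for the reaction energy in electronic energy between the separate, relaxed molecules of the two sides at ωB97M-V/def2-TZVP//B3LYP-D3(BJ)/ma-def2-SVP (with p functions on hydrogen) in a conductor-like polarizable continuum model of acetonitrile lies 24.5 kcal/mol over the calculated value.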